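`CCO[C@H:7]1[CH2:3][CH:2]=[N:8]1>>CCO/[CH:7]=[N:8]/[CH:2]=[CH2:3]`

`Fc1ccc([C@@H:7]2[CH2:3][CH:2]=[N:8]2)cc1>>Fc1ccc(/[CH:7]=[N:8]/[CH:2]=[CH2:3])cc1`

As drawn, from left to right, either reaction is a four-electron ring opening of a 1-azetine.

In the ethoxy member and the 4-fluorophenyl member alike, the reactant is a four-membered ring of three carbon atoms and one nitrogen atom, with one double bond in it. Around the ring run C7, C3, C2 and N8: C3 is a methylene carbon, C2 carries one hydrogen and is double-bonded to N8, and N8 is singly bonded to C7. In both members C3-C7 breaks. No new bond forms. C3-C2 rises to a double bond, N8-C7 rises to a double bond, and C2-N8 drops to a single bond.

The one group that differs stands on C7, beside a hydrogen. C7 is one end of the breaking bond, and the group is attached directly to that reacting atom. In the ethoxy member it is joined to C7 through its oxygen, with an ethyl chain beyond. In the 4-fluorophenyl member it is joined through a carbon of a benzene ring, with fluorine on the ring carbon opposite. Each product is an open chain of C7, N8, C2 and C3 with a double bond at each end: C3 is a terminal methylene, and C7 keeps its hydrogen and its group.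

The barriers are told in electronic energy, all of them at B3LYP-D3(BJ)/def2-SVP; no lower barrier is named where the two lie within 1.0 kcal/mol; both members' barriers are counted from the reactant at its lowest located minimum; the energies in both media rest on the geometries optimised in the gas phase.

The barriers in the gas phase are 20.8 kcal/mol for the ethoxy member and 25.5 kcal/mol for the 4-fluorophenyl member: the two lie 4.7 kcal/mol apart, and the ethoxy member has the lower barrier.

The ethoxy member comes to a barrier of 21.6 kcal/mol in a conductor-like polarizable continuum model of acetonitrile, the 4-fluorophenyl member to one of 25.9 kcal/mol: the ethoxy member has the lower one, by 4.3 kcal/mol.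

The ethoxy member's barrier moves by +0.8 kcal/mol from the gas phase to the conductor-like model of acetonitrile, the 4-fluorophenyl member's by +0.4 kcal/mol; the gap, the 4-fluorophenyl member's barrier less the ethoxy member's, goes from +4.7 kcal/mol to +4.3 kcal/mol: a move of 0.4 kcal/mol.

Taking the counted pairs of the class together, 399 pairs of 336 reactions, 0.4 kcal/mol is the median size of a barrier's move and 0.4 kcal/mol that of a gap's; eight of ten gaps move by 0.9 kcal/mol or less; where the gap is called in the gas phase, in 266 pairs, the order holds in the conductor-like model of acetonitrile in 248, turns in none and is too close to call in 18; this pair is one of those counted.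

As for a further pair of this class, take the gap in the gas phase as the estimate of the gap in the conductor-like model of acetonitrile, usually to within 0.9 kcal/mol; the barriers themselves move no further in this class: 0.4 kcal/mol in the median against 0.4 kcal/mol; these numbers are on the change of medium alone, not on how true the continuum model is.

Here the gap moves by 0.4 kcal/mol and so lies within the 0.9 kcal/mol that eight of ten keep; and the order stands: the lower barrier is the ethoxy member's in the gas phase and in the conductor-like model of acetonitrile.

How often such an estimate holds was counted on some computed cases of the class; for further cases it may hold less often.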